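`[H]/[N:4]=[CH:2]\C.N[N:1]([NH2:7])[NH2:9]`

The imine carbon C2 of `[H]/[N:4]=[CH:2]\C` carries a methyl group and the hydrogen H2, and its double bond runs to N4, which bears one hydrogen of its own. In `N[N:1]([NH2:7])[NH2:9]` the central nitrogen N1 has three nitrogen neighbours, each an amino group: N9, N7 with its hydrogen H7, and a third that takes no part in the bond changes. The drawn reaction, `[H]/[N:4]=[CH:2]\C.N[N:1]([NH2:7])[NH2:9]>>C[C-:2]=[NH2+:4].[NH3:9].[H]/[N:7]=[N:1]\N`, moves two hydrogens. H2 passes from C2 to N9, and H7 passes from N7 to N4. Two bonds form, H2-N9 and N4-H7. Three break, C2-H2, N1-N9 and N7-H7. N1-N7 rises to a double bond. N9 departs with H2 as `N`. What remains of the imine is `C[C-:2]=[NH2+:4]`, with a formal negative charge on C2 and a formal positive charge on N4, which now holds two hydrogens. What remains of the other partner is `[H]/[N:7]=[N:1]\N`, in which N7 keeps one hydrogen and N1 keeps its third amino group.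

The saddle point of this step and the minima on both sides were optimised at B3LYP-D3(BJ)/def2-SVP; each other level named below is a single point on those geometries. How high does the saddle point lie above the separated molecules? How far apart are the numbers that the different levels give for it? And what separates the two sides of the reaction at each level?

What follows is electronic energy at B3LYP-D3(BJ)/def2-SVP in the gas phase wherever nothing else is named, with each barrier counted from the separated molecules. The calculation finds a barrier in electronic energy above the separated molecules at B3LYP-D3(BJ)/def2-SVP in the gas phase that comes to 33.3 kcal/mol. The single point on the basis set of the optimisation gives a barrier in electronic energy above the separated molecules at B3LYP/def2-SVP//B3LYP-D3(BJ)/def2-SVP in the gas phase that comes to 36.7 kcal/mol. A change of both functional and basis set brings a barrier in electronic energy above the separated molecules at M06-2X/def2-TZVP//B3LYP-D3(BJ)/def2-SVP in the gas phase that comes to 46.3 kcal/mol. A third single point, with another functional on that basis set, yields a barrier in electronic energy above the separated molecules at ωB97M-V/def2-TZVP//B3LYP-D3(BJ)/def2-SVP in the gas phase that comes to 45.7 kcal/mol.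

Now the two sides of the reaction. The level of the optimisation has a reaction energy in electronic energy between the separate, relaxed molecules of the two sides at B3LYP-D3(BJ)/def2-SVP in the gas phase that comes to 22.9 kcal/mol. The single point on the basis set of the optimisation has a reaction energy in electronic energy between the separate, relaxed molecules of the two sides at B3LYP/def2-SVP//B3LYP-D3(BJ)/def2-SVP in the gas phase that comes to 20.3 kcal/mol. The two remaining single points have a reaction energy in electronic energy between the separate, relaxed molecules of the two sides at M06-2X/def2-TZVP//B3LYP-D3(BJ)/def2-SVP in the gas phase that comes to 21.8 kcal/mol and a reaction energy in electronic energy between the separate, relaxed molecules of the two sides at ωB97M-V/def2-TZVP//B3LYP-D3(BJ)/def2-SVP in the gas phase that comes to 19.6 kcal/mol.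

The shifts of the barrier come in the same order of levels. Going from B3LYP-D3(BJ)/def2-SVP to B3LYP/def2-SVP//B3LYP-D3(BJ)/def2-SVP, in electronic energy in the gas phase, raises the barrier, counted from the separated molecules, by 3.4 kcal/mol. For the second single point, going from B3LYP-D3(BJ)/def2-SVP to M06-2X/def2-TZVP//B3LYP-D3(BJ)/def2-SVP, in electronic energy in the gas phase, raises the barrier, counted from the separated molecules, by 13.0 kcal/mol. For the third, going from B3LYP-D3(BJ)/def2-SVP to ωB97M-V/def2-TZVP//B3LYP-D3(BJ)/def2-SVP, in electronic energy in the gas phase, raises the barrier, counted from the separated molecules, by 12.4 kcal/mol.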